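At the reactant end of the path stands `C[CH2:2][S:9][S@@:1](c1ccncc1)=[O:4]`, all its bonds as drawn. S1 carries O4 and a pyridine ring, a six-membered ring with one nitrogen, and S1 is joined to S9. S9 is joined to C2, and C2 carries a methyl group, a hydrogen with no label, and H2. Read from C2, the chain runs through S9 and S1 to O4, with H2 on the carbon at one end of it and O4 at the other.

The whole step as drawn is `C[CH2:2][S:9][S@@:1](c1ccncc1)=[O:4]>>C[CH:2]=[S:9].c1cc([S:1][OH:4])ccn1`. As drawn, from left to right, this step is a syn elimination of a thiosulfinate over five centres, giving a thiocarbonyl compound and a sulfenic acid. Two bonds break and one forms: H2-C2 breaks, S9-S1 breaks, and H2-O4 forms. In the drawing, C2-S9 rises to a double bond and S1-O4 drops to a single bond. In `C[CH:2]=[S:9]`, C2 and S9 remain with the methyl group; in `[OH:4][S:1]c1ccncc1`, the pyridine ring stands on S1, S1 on O4, and O4 carries the former H2.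

The setting, unless another is named: electronic energy, B3LYP-D3(BJ)/def2-SVP, the gas phase, with a barrier measured from the minimum at the reactant end of the path. The bond orders are of Wiberg's kind, in the IAO basis.

The three bonds named above are the ones to look at. How far apart do H2 and O4 stand, and what are the orders of H2-C2 and S9-S1, near the start of the stretch in which the bonds change? In the calculation, 1% of the way along the stretch of the path in which the bonds change, the electronic energy at B3LYP-D3(BJ)/def2-SVP in the gas phase lies 2.9 kcal/mol above the minimum at the reactant end of the path; H2-O4 measures 1.97 Å (bond order 0.05), H2-C2 measures 1.11 Å (0.89), S9-S1 measures 2.31 Å (0.69).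

The path has a single stage. How high is its barrier? The climb comes out as a 17.0 kcal/mol barrier above the minimum at the reactant end of the path, in electronic energy at B3LYP-D3(BJ)/def2-SVP in the gas phase. Beside it stands a 28.9 kcal/mol barrier above the minimum at the reactant end of the path, in electronic energy at ωB97M-V/def2-TZVP//B3LYP-D3(BJ)/def2-SVP in the gas phase.

Where on the path does the transition state lie? The transition state comes at 51% of the stretch of the path in which the bonds change.

And how far have the three bonds come there? Early or late is judged here by the bond orders: on average the three forming and breaking bonds have come 53% of their way at the transition state (early under 40%, late over 60%), which makes it central; the place on the way, in per cent of the stretch, is a second measure.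

The atoms to watch next are H2, O4, C2, S9 and S1. What are the lengths and orders of H2-O4, H2-C2 and S9-S1 at the middle point of the stretch? The calculation finds that 50% of the way along the stretch of the path in which the bonds change, the electronic energy at B3LYP-D3(BJ)/def2-SVP in the gas phase lies 16.9 kcal/mol above the minimum at the reactant end of the path; H2-O4 measures 1.29 Å (bond order 0.39), H2-C2 measures 1.32 Å (0.49), S9-S1 measures 2.61 Å (0.40). The path goes on beyond the point at 50% of that stretch: the energy there is still 16.9 kcal/mol above the minimum at the product end of the path. Next comes a reaction energy of 0.0 kcal/mol between the minima at the two ends of the path, in electronic energy at B3LYP-D3(BJ)/def2-SVP in the gas phase. The def2-SVP basis is too small for the bonds of oxidised sulfur. This step's reaction energy is better taken from ωB97M-V/def2-TZVP, which on the same geometries gives +9.2 kcal/mol.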